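Which bonds have to be made and broken between the labelled atoms of `CC(C)/[CH:8]=[S+:5]/[O-:4].COC(=O)[CH:9]=[CH2:7]>>COC(=O)[C@H:9]1[C@@H:8](C(C)C)[S:5][O:4][CH2:7]1`, and what barrier does the calculation give for this step?

The step drawn here, read from left to right, is a 1,3-dipolar cycloaddition of a sulfine (a thiocarbonyl oxide) to an alkene.

Two bonds have to be made, C8-C9 and O4-C7, and none is broken outright: C8-S5 drops to a single bond, and C9-C7 drops to a single bond. The sulfine `CC(C)/[CH:8]=[S+:5]/[O-:4]` brings the chain of C8, S5 and O4. C8 carries one hydrogen and an isopropyl group and is double-bonded to S5; S5 bears the formal positive charge, and O4, singly bonded to S5, bears the formal negative charge. The alkene `[CH2:7]=[CH:9]C(=O)OC` is methyl acrylate. Its double bond joins C9, which carries one hydrogen and the methyl ester group, to C7, a methylene end. The two ends of the sulfine chain, C8 and O4, are the atoms that take up the alkene: C8 bonds to the ester-bearing C9, and O4 bonds to the methylene carbon C7. S5 gains no new partner. Neither the isopropyl group nor the ester group takes part in any bond change. At the saddle point, C8, S5, O4, C7 and C9 form a ring of five atoms, and the transition state has the shape endo, with the ester carbonyl group s-cis to the reacting C9-C7 double bond. The product `COC(=O)[C@@H:9]1[CH2:7][O:4][S:5][C@@H:8]1C(C)C` is a five-membered ring that holds S5 and O4 side by side, with no formal charge on either atom; C8 now bears the isopropyl group and C9 the ester group as ring substituents, and each of these two carbons is a stereocentre as drawn.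

Gas phase, electronic energies, barriers from the separated molecules; the geometries come from B3LYP-D3(BJ)/def2-SVP. This step's barrier is 13.4 kcal/mol at B3LYP/def2-SVP and 2.6 kcal/mol at B3LYP-D3(BJ)/def2-SVP: it moves by -10.8 kcal/mol. That move has a median of -10.3 kcal/mol in its class (423 steps computed alike) and runs from -12.4 kcal/mol to -8.1 kcal/mol in eight of ten: this step lies inside that span. The barrier at B3LYP/def2-SVP with the class's median added came within 2.2 kcal/mol of the barrier at B3LYP-D3(BJ)/def2-SVP in eight of ten or more of these steps: allow for as much on a next step of the class. Held against this step: the sum, 3.1 kcal/mol, lies 0.5 kcal/mol from the barrier at B3LYP-D3(BJ)/def2-SVP, 2.6 kcal/mol: inside the allowance. The def2-SVP basis is too small for the bonds of oxidised sulfur. This step's barrier is better taken from ωB97M-V/def2-TZVP, which on the same geometries gives 14.7 kcal/mol.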